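`F[Si:7](F)(F)[CH2:6]/[CH:9]=[CH:2]/c1ccncc1`

The bonds at stake are Si7-C6, which has to break, and Si7-C2, which has to form, in `F[Si:7](F)(F)[CH2:6]/[CH:9]=[CH:2]/c1ccncc1>>F[Si:7](F)(F)[C@H:2](c1ccncc1)[CH:9]=[CH2:6]`. The step drawn here, read from left to right, is a 1,3-silyl shift of an allylsilane. Si7 carries three fluorine atoms. C6 is a methylene end, and C2 bears the pyridine ring and a hydrogen. In the drawing, C6-C9 rises to a double bond and C9-C2 drops to a single bond.

What has to be known? First, the distances. The optimised reactant has an Si7-C6 distance of 1.85 Å at the reactant end of the path, and the optimised product has an Si7-C2 distance of 1.86 Å at the product end of the path. How far from each carbon is Si7 at the saddle point? There the structure has lengths of 2.19 Å for Si7-C2 and 2.22 Å for Si7-C6 at the transition state.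

Distances alone leave open how much of each bond has changed, and that needs a measure: the charges are IAO charges and the bond orders are of Wiberg's kind, in the IAO basis, at B3LYP-D3(BJ)/def2-SVP. Which of the two bonds has changed further? Si7-C6 has made 66% of its change in bond order at the transition state, while Si7-C2 has made 39% of its change in bond order. Si7-C6 is further along than Si7-C2 at the transition state.

What of the carbon chain between them? At the transition state it has a bond order of 1.32 for C6-C9 at the transition state and a bond order of 1.22 for C9-C2.

Do the two end carbons change in charge on the way up? The reactant has C6 with a charge of -0.58 e at the reactant end of the path and C2 with a charge of -0.14 e. The saddle point has C6 with a charge of -0.43 e at the transition state and C2 with a charge of -0.31 e. And silicon? The calculation has Si7 with a charge of 1.78 e at the reactant end of the path and Si7 with a charge of 1.78 e at the transition state.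

Where does the saddle point lie between reactant and product? The saddle point is central, and the two forming and breaking bonds have made 52% of their change in bond order on average at the transition state. Is there an intermediate on the way? The path has a single stage.

Now the energy, for which a convention is needed: unless something else is named, an energy here is an electronic energy at ωB97M-V/def2-TZVP on geometries from B3LYP-D3(BJ)/def2-SVP in the gas phase and a barrier is counted from the reactant at its lowest located minimum. How high is the climb? The calculation gives a barrier that comes to 47.0 kcal/mol in electronic energy above the reactant at its lowest located minimum at ωB97M-V/def2-TZVP//B3LYP-D3(BJ)/def2-SVP in the gas phase. Where does the step end? It closes with a reaction energy of 5.5 kcal/mol in electronic energy between the reactant and the product, each at its lowest located minimum at ωB97M-V/def2-TZVP//B3LYP-D3(BJ)/def2-SVP in the gas phase.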